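`CO[C:4](=O)[CH-:6]S(C)(=O)=O.C[O:5]/[CH:8]=[CH:9]/[N+:7](=O)[O-]`

C6 of `CO[C:4](=O)[CH-:6]S(C)(=O)=O` carries the formal negative charge, one hydrogen, the ester group through C4 and a methylsulfonyl group. In `C[O:5]/[CH:8]=[CH:9]/[N+:7](=O)[O-]`, C8 bears the methoxy oxygen O5 and one hydrogen and is double-bonded to C9, and C9 carries the nitro group through N7. The step as drawn is `CO[C:4](=O)[CH-:6]S(C)(=O)=O.C[O:5]/[CH:8]=[CH:9]/[N+:7](=O)[O-]>>CO[C:4](=O)[C@H:6](S(C)(=O)=O)[C@H:8]([O:5]C)[CH:9]=[N+:7]([O-])[O-]`. As drawn, from left to right, this step is a conjugate addition to a nitroalkene. The new bond C6-C8 forms, C8-C9 drops to a single bond, C9-N7 rises to a double bond and the double bond from N7 to oxygen drops to a single bond. The formal negative charge leaves C6, and in the product two oxygens on N7 bear formal negative charges.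

How high should the climb to that bond be? The forecaster reasoned that C6 would be only moderately reactive, with part of its delocalization into the ester and methylsulfonyl groups given up in the transition state. The nitro group should make the alkene a good acceptor, but the methoxy oxygen on C8 should donate into the double bond and leave C8 less positive. The forecaster thought that the surrounding medium would stabilise the separated anion, and it reasoned that this would lift the barrier further. The forecaster expected a barrier above that of a bare nitroalkene. For the overall energy change, the forecaster reasoned that a new carbon-carbon single bond would replace a pi bond. It thought that spreading the charge over two oxygens would favour the product, but it expected the lost conjugation of the methoxy oxygen to count against it. The forecaster expected a downhill step.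

For the energies that follow, the level is ωB97M-V/def2-TZVP//B3LYP-D3(BJ)/ma-def2-SVP (with p functions on hydrogen) in a conductor-like polarizable continuum model of dimethyl sulfoxide and the energies are given in electronic energy, unless something else is named; a barrier is counted from the separated molecules; the geometries were optimised in that medium too. The calculation places the saddle point at a barrier of 4.7 kcal/mol in electronic energy above the separated molecules at ωB97M-V/def2-TZVP//B3LYP-D3(BJ)/ma-def2-SVP (with p functions on hydrogen) in a conductor-like polarizable continuum model of dimethyl sulfoxide. The blind forecast of 13.0 kcal/mol for the barrier in electronic energy above the separated molecules at ωB97M-V/def2-TZVP//B3LYP-D3(BJ)/ma-def2-SVP (with p functions on hydrogen) in a conductor-like polarizable continuum model of dimethyl sulfoxide was 8.3 kcal/mol too high.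

That figure is one of several for one and the same saddle point. With zero-point energy included, the count comes to a barrier of 5.8 kcal/mol in electronic energy with zero-point energy above the separated molecules at ωB97M-V/def2-TZVP//B3LYP-D3(BJ)/ma-def2-SVP (with p functions on hydrogen) in a conductor-like polarizable continuum model of dimethyl sulfoxide. The enthalpy of activation is the enthalpy difference between the saddle point and the starting molecules, which includes the zero-point energy and the thermal energy of motion. The next entry is a barrier of 5.4 kcal/mol in enthalpy above the separated molecules at ωB97M-V/def2-TZVP//B3LYP-D3(BJ)/ma-def2-SVP (with p functions on hydrogen) in a conductor-like polarizable continuum model of dimethyl sulfoxide. The harmonic treatment of free energy gives a barrier of 19.1 kcal/mol in free energy (harmonic, 1 atm) above the separated molecules at ωB97M-V/def2-TZVP//B3LYP-D3(BJ)/ma-def2-SVP (with p functions on hydrogen) in a conductor-like polarizable continuum model of dimethyl sulfoxide. The treatment of the low modes gives a barrier of 20.0 kcal/mol in free energy (low modes after Grimme, 1 atm) above the separated molecules at ωB97M-V/def2-TZVP//B3LYP-D3(BJ)/ma-def2-SVP (with p functions on hydrogen) in a conductor-like polarizable continuum model of dimethyl sulfoxide. On the molar standard state, the harmonic treatment comes to a barrier of 17.2 kcal/mol in free energy (harmonic, 1 M) above the separated molecules at ωB97M-V/def2-TZVP//B3LYP-D3(BJ)/ma-def2-SVP (with p functions on hydrogen) in a conductor-like polarizable continuum model of dimethyl sulfoxide. The low-mode treatment on that standard state comes to a barrier of 18.1 kcal/mol in free energy (low modes after Grimme, 1 M) above the separated molecules at ωB97M-V/def2-TZVP//B3LYP-D3(BJ)/ma-def2-SVP (with p functions on hydrogen) in a conductor-like polarizable continuum model of dimethyl sulfoxide.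

The count can also start elsewhere: at the complex of the two partners, the minimum at the reactant end of the path. From that complex the calculation has a barrier of 10.2 kcal/mol in electronic energy above the complex of the two partners at ωB97M-V/def2-TZVP//B3LYP-D3(BJ)/ma-def2-SVP (with p functions on hydrogen) in a conductor-like polarizable continuum model of dimethyl sulfoxide. The free energy from the same complex stands at a barrier of 12.7 kcal/mol in free energy (low modes after Grimme, 1 M) above the complex of the two partners at ωB97M-V/def2-TZVP//B3LYP-D3(BJ)/ma-def2-SVP (with p functions on hydrogen) in a conductor-like polarizable continuum model of dimethyl sulfoxide.

How far apart do the two zeros lie? Counted from the complex of the two partners the barrier in electronic energy at B3LYP-D3(BJ)/ma-def2-SVP (with p functions on hydrogen) in a conductor-like polarizable continuum model of dimethyl sulfoxide is 5.8 kcal/mol higher than counted from the separated molecules. The depth of the complex is no sharp number here: in a double-zeta basis close partners borrow each other's basis functions, and that lowers both the complex and the transition state by a few kcal/mol against the separated molecules.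

Where does the step lead? The step has a reaction energy in electronic energy between the minima at the two ends of the path at B3LYP-D3(BJ)/ma-def2-SVP (with p functions on hydrogen) in a conductor-like polarizable continuum model of dimethyl sulfoxide that comes to -8.0 kcal/mol. The step also has a reaction energy in electronic energy between the minima at the two ends of the path at ωB97M-V/def2-TZVP//B3LYP-D3(BJ)/ma-def2-SVP (with p functions on hydrogen) in a conductor-like polarizable continuum model of dimethyl sulfoxide that comes to -7.2 kcal/mol. The calculation further gives a reaction energy in electronic energy between the separate, relaxed molecules of the two sides at ωB97M-V/def2-TZVP//B3LYP-D3(BJ)/ma-def2-SVP (with p functions on hydrogen) in a conductor-like polarizable continuum model of dimethyl sulfoxide that comes to -15.8 kcal/mol. The blind forecast of -6.0 kcal/mol for the reaction energy in electronic energy between the separate, relaxed molecules of the two sides at ωB97M-V/def2-TZVP//B3LYP-D3(BJ)/ma-def2-SVP (with p functions on hydrogen) in a conductor-like polarizable continuum model of dimethyl sulfoxide was 9.8 kcal/mol too high.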